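Start with the groups on the reacting atoms in this step: `C1=CC[C@@]2([C@@H]3C1=CO[C@@H]3Cc1c2[c:6]c(OC[CH:9]=[CH2:2])c(C#C)c1)C#N>>[C@]12(CC=CC3=CO[C@H](Cc4cc(c5OC[CH:9][CH2:2][c:6]5c42)C#C)[C@@H]31)C#N`. You see that C6 is the radical carbon of the aryl ring. One of its ring neighbours carries the ether oxygen of the allyl group, and the other carries the quaternary carbon with its cyano group. C9 and C2 are the alkene carbons of that allyl group. C2 is the terminal methylene, and C9 is joined to the methylene on the ether oxygen.

What has to change? C6-C2 forms, and C9-C2 turns into a single bond. In the product the radical sits on C9. The step is a closure of a six-membered ring by an aryl radical onto an allyl group.

What would you expect from the structures alone? The forecaster reasoned that a very reactive aryl radical and a strongly exothermic addition should give an early transition state. It reasoned that the short tether should make it harder for the radical orbital to reach the far alkene end. The forecaster judged that this cost would come on top of the barrier of an intermolecular addition. The forecaster reasoned that an early transition state should leave the forming bond long, and that the ring constraint should shorten it a little relative to an open intermolecular approach.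

So how long is the forming bond? The optimised transition state has C6-C2 measuring 2.27 Å at the transition state, with C9-C2 at 1.35 Å at the transition state. The forecast of 2.27 Å for C6-C2 proved right to the printed digit. For comparison, the alkene bond in the reactant shows C9-C2 measuring 1.32 Å at the reactant end of the path. The product shows C6-C2 measuring 1.52 Å in the path's last minimum, with C9-C2 of length 1.49 Å at the product end.

How high is the climb? Note first that barriers count from the path's first minimum, in gas-phase electronic energy. Behind both energies and geometries stands the neural network potential OrbMol v2. The computation returns a barrier of 8.5 kcal/mol. The blind forecast of 7.5 kcal/mol for the barrier came out 1.0 kcal/mol too low. And where does the step come out? The balance is a -29.1 kcal/mol reaction energy, between the minima at either end. One starting conformer stands behind the barrier. The potential was trained to match ωB97M-V with def2-TZVPD.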